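The two reactants are `C1CO[B:6]([CH2:5][CH:9]=[CH2:1])O1` and `FC(F)(F)[CH:2]=[O:7]`. In the first, boron B6 belongs to a five-membered ring in which two oxygen atoms flank it, and its third substituent is an allyl chain: the methylene carbon C5 is bonded to B6, C9 stands in the middle, and C1 is the terminal alkene carbon. In the second, the aldehyde carbon C2 carries a trifluoromethyl group, one hydrogen and the doubly bonded oxygen O7. The product `FC(F)(F)[C@@H:2]([CH2:1][CH:9]=[CH2:5])[O:7][B:6]1OCCO1` shows what has to happen. C1-C2 forms and B6-O7 forms, while C5-B6 breaks. The double bond of the allyl chain moves over: C9-C5 rises to a double bond and C1-C9 drops to a single bond. The carbonyl bond O7-C2 drops to a single bond. The six reacting atoms make up a ring of six atoms at the transition state, and the path treated here is the boat.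

From the structures alone, the forecaster reasoned that the trifluoromethyl group would make the aldehyde carbon a strong acceptor and the oxygen a weak donor. It reasoned further that the cyclic diol ester would temper the acidity of boron, so that the allyl group should transfer readily; that inference is mistaken, since lower Lewis acidity at boron slows the transfer. The boat was expected to cost something over a chair, and the barrier was guessed with that penalty added. On the sequence, the forecaster pictured boron reaching the oxygen lone pair as the opening event, and the carbon-carbon bond was expected to close only afterwards. The forecaster argued that an activated aldehyde and a strongly exothermic reaction should place the transition state early. The whole change was expected to pass in one stage through one transition state.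

Two conventions come ahead of the numbers. For the energies, the level is B3LYP-D3(BJ)/def2-SVP in the gas phase and the energies are given in electronic energy, unless something else is named; a barrier is counted from the complex of the two partners. For the bonds, the bond orders are of Wiberg's kind, in the IAO basis and the charges are IAO charges.

The path is followed from the reactant end, and the thing to look at there is the distance of O7 from B6 and of C1 from C2: at 1% of the stretch of the path in which the bonds change the electronic energy at B3LYP-D3(BJ)/def2-SVP in the gas phase is 4.2 kcal/mol above the complex of the two partners, with C1-C2 at 2.86 Å (bond order 0.04), B6-O7 at 2.25 Å (0.13), C5-B6 at 1.59 Å (0.94). What is the height of the top of the path? The calculation finds a barrier of 10.8 kcal/mol in electronic energy above the complex of the two partners at B3LYP-D3(BJ)/def2-SVP in the gas phase. A single-point energy on the same geometry yields a barrier of 14.1 kcal/mol in electronic energy above the complex of the two partners at ωB97M-V/def2-TZVP//B3LYP-D3(BJ)/def2-SVP in the gas phase. As to the height, the blind forecast of 12.0 kcal/mol for the barrier in electronic energy above the complex of the two partners at B3LYP-D3(BJ)/def2-SVP in the gas phase was 1.2 kcal/mol too high, which counts as a hit.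

Where does that top lie along the stretch? In the computed path the transition state lies at 47% of the stretch of the path in which the bonds change. The blind forecast that the transition state would be early holds: judged by how far the bond changes have come, the transition state is early.

Beyond the top, the bond to watch is that between the allyl chain and boron, beside the two new bonds: at 76% of the stretch of the path in which the bonds change the electronic energy at B3LYP-D3(BJ)/def2-SVP in the gas phase is 2.1 kcal/mol below the complex of the two partners, with C1-C2 at 1.84 Å (bond order 0.76), B6-O7 at 1.43 Å (0.92), C5-B6 at 2.00 Å (0.32).

Do the bonds change together or one after the other? For the two bonds at boron, along the path C5-B6 lags behind B6-O7. Now the two new bonds. The blind forecast that B6-O7 would change before C1-C2 along the path has the numbers leaning its way: the bond orders put B6-O7 ahead, though not by enough on every measure for a firm call. On the form of the path as a whole, the forecast that the path would run in one stage does not hold: the path runs in two stages through a single transition state, with no minimum between them.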